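Two bonds to deal with in `CC(=O)O[C:3](=[CH2:6])[CH2:2][N:1]=[N+:4]=[N-:9]>>CC(=O)O[C:3]([CH2:6][N:9]=[N+:4]=[N-:1])=[CH2:2]`: N9-C6 has to be made and N1-C2 has to be broken. As drawn, from left to right, this step is a [3,3]-sigmatropic shift of an allylic azide (Winstein rearrangement). The molecules on the two sides of this step are the same, though atoms have changed places: the step is degenerate. Notes on the reactant: the carbon chain is C2, C3, C6. C2 is a methylene carrying the azide through N1, and it has a single bond to C3. C3 bears no hydrogen; it holds an acetate group through the ester oxygen and has a double bond to C6, a terminal methylene. The azide runs N1, N4, N9: N1 sits on carbon, N4 in the middle has the formal positive charge, and N9 at the end has the formal negative charge. Going along the bonds from N9 through N4, N1, C2 and C3 gets me to C6, so the two partners of the new bond stand at opposite ends of one chain. New in the product: C6 bears the azide through N9, now formally neutral, and N1 is the end atom with the formal negative charge. C2-C3 rises to a double bond, C3-C6 drops to a single bond, and C2 is now the terminal methylene. Counted from the reactant at its lowest located minimum: electronic energies, gas phase, geometries from B3LYP-D3(BJ)/def2-SVP throughout. -0.6 kcal/mol: by so much this step's barrier moves from B3LYP/def2-SVP, 28.9 kcal/mol, to B3LYP-D3(BJ)/def2-SVP, 28.3 kcal/mol. In its class, 141 steps computed alike, the same change comes to -2.5 kcal/mol in the median and to between -3.1 kcal/mol and -1.7 kcal/mol in eight of ten: this step lies over the upper end of that span. For a next step computed alike, put the B3LYP-D3(BJ)/def2-SVP barrier at the B3LYP/def2-SVP barrier plus the class's median, allowance 0.8 kcal/mol: eight of ten or more of the steps counted came within the allowance. Before anything is added, this step's two barriers stand 0.6 kcal/mol apart; the sum comes to 26.4 kcal/mol with the median, 1.9 kcal/mol away: outside the allowance; here the barrier at B3LYP/def2-SVP taken as it is lies nearer than the sum. The 141 steps counted include this step.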